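`[N-:9]=[N+:6]=[O:2].COC(=O)C[C:5](C)=[CH2:3]>>COC(=O)C[C@@:5]1(C)[N:9]=[N:6][O:2][CH2:3]1`

`[N-:9]=[N+:6]=[O:2].C[C:5](CC#N)=[CH2:3]>>C[C@:5]1(CC#N)[N:9]=[N:6][O:2][CH2:3]1`

Taken from left to right as drawn, each of the two reactions is a 1,3-dipolar cycloaddition of nitrous oxide to an alkene.

The (methoxycarbonyl)methyl member and the cyanomethyl member start from the same nitrous oxide, a chain of three atoms, N9, N6 and O2, with N6 in the middle. Both also have the same alkene core: a methylene end, C3, double-bonded to C5, which carries a methyl group. On the left-hand side of each reaction stand these two separate molecules, the nitrous oxide with a formal minus charge on N9 and a formal plus charge on N6. On the right-hand side stands one molecule with no formal charges. It has two bonds that the left-hand side lacks: O2-C3 forms and N9-C5 forms. The two ends of the chain are now tied to the two alkene carbons, so a ring of five atoms closes: C5, N9, N6, O2 and C3. O2-N6 drops to a single bond, and so does C3-C5. The one group that is changed stands directly on C5 on both sides, on an atom whose bonds change. In the (methoxycarbonyl)methyl member it is a methylene carrying the ester group, and in the cyanomethyl member a methylene carrying the cyano group. The ester group and the cyano group each stand one carbon away from C5.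

For both members the reaction energy is taken between the separate, relaxed molecules of the two sides, right-hand side less left-hand side; reaction energies are ranked with their signs, the more negative being the lower, and not ranked at 1.0 kcal/mol or less apart; the reaction energies compared come from the single level B3LYP-D3(BJ)/def2-SVP, for the gas phase; the structures of reactants and products were optimised once, at B3LYP-D3(BJ)/def2-SVP, and their harmonic frequencies come from that level too; in the zero-point-corrected energy each molecule's electronic energy is raised by the zero-point energy of its harmonic vibrations.

The (methoxycarbonyl)methyl member has a reaction energy of -8.9 kcal/mol in electronic energy, the cyanomethyl member one of -6.8 kcal/mol; the (methoxycarbonyl)methyl member's reaction energy is the lower of the two, by 2.1 kcal/mol.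

The reaction energies in the zero-point-corrected energy are -5.9 kcal/mol (the (methoxycarbonyl)methyl member) and -3.7 kcal/mol (the cyanomethyl member), so that the (methoxycarbonyl)methyl member lies 2.2 kcal/mol lower.

Subtracting the (methoxycarbonyl)methyl member's reaction energy from the cyanomethyl member's gives the energy of a formal exchange: the cyanomethyl member's reaction forwards, the (methoxycarbonyl)methyl member's backwards.

The step from electronic energy to the zero-point-corrected energy changes the reaction energy of the (methoxycarbonyl)methyl member by +3.0 kcal/mol and that of the cyanomethyl member by +3.1 kcal/mol: the difference goes from +2.1 kcal/mol to +2.2 kcal/mol, a change of 0.1 kcal/mol.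

For this class the count runs over 242 pairs, which draw on 211 reactions: a reaction energy shifts by 3.2 kcal/mol in the median, a difference by 0.2 kcal/mol (sizes only); eight in ten differences change by 0.3 kcal/mol at most; for the 177 pairs that can be ranked in electronic energy, the ranking in the zero-point-corrected energy is the same in 172, reversed in none and too close to call in 5; the pairs counted for the class include this pair.

For one more pair from the class, take the difference as it stands in electronic energy and use that value in the zero-point-corrected energy: eight pairs out of ten stay within 0.3 kcal/mol; in 172 of the 177 ranked pairs the lower member stays the same; a difference changes by 0.2 kcal/mol in the median, a reaction energy on its own shifts by 3.2 kcal/mol: at least twice as much; the 0.3 kcal/mol reflects how the differences scatter, not how accurate the harmonic treatment is.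

Held against that rule, this pair's difference changes by 0.1 kcal/mol, within the rule's 0.3 kcal/mol; the ranking is the same both times: the (methoxycarbonyl)methyl member lies lower in electronic energy and in the zero-point-corrected energy.

How often such an estimate holds was counted on some computed cases of the class; for further cases it may hold less often.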